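`C[C:1]#[N+:7][O-:2].CN(C)/[CH:8]=[CH:4]/C#N`

On seeing the two structures, the forecaster thought of a dipole adding across a polarised alkene, and it reasoned from the substituents on that alkene. As drawn, the alkene carries a dimethylamino group on C8 and a cyano group on C4, and the other molecule offers a carbon end, C1, and an oxygen end, O2, linked through N7. The forecaster reasoned that the amino nitrogen would push electron density toward C4 and leave C8 with some positive character. It thought that C1 would act as the electrophilic end and O2 as the nucleophilic end, so that the given pairing of atoms should be the matched one. The forecaster expected the carbon-carbon contact to carry the main interaction and therefore to be the tighter of the two at the saddle point. The oxygen-carbon contact was expected to stay long, because the amino group should support the positive character at C8 for some time. On the energy, the forecaster argued that additions of this kind should cost little to begin with and that the polarised alkene should reduce the cost further. It also assumed that counting from the complex would add something to the climb. The forecaster judged that the release of energy should place the saddle point early.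

What the drawn structures fix can be said before any number. The bonds C1-C4 and O2-C8 form, and the product is `C[C:1]1=[N:7][O:2][C@@H:8](N(C)C)[C@@H:4]1C#N`, a ring of five atoms as drawn. For the naming used below, partner A is `C[C:1]#[N+:7][O-:2]`, which bears C1, O2 and N7, and partner B is `CN(C)/[CH:8]=[CH:4]/C#N`, which bears C4 and C8.

The geometry of the saddle point comes next. Its character as a saddle point rests on a single imaginary frequency of 417i cm-1, and the optimised structure has C1-C4 measuring 2.14 Å at the transition state. On this carbon-carbon distance, the forecast of 2.12 Å for C1-C4 is 0.02 Å shorter than the calculated value and counts as a hit. The second contact appears as O2-C8 measuring 2.41 Å. The forecast of 2.72 Å for O2-C8 is 0.31 Å longer than the calculated value. For reference, the closed ring has C1-C4 measuring 1.52 Å at the product end of the path and O2-C8 measuring 1.47 Å.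

How far the bonding has moved is a separate question from distance, and it needs a convention: the charges are IAO charges and the bond orders are of Wiberg's kind, in the IAO basis, at B3LYP-D3(BJ)/def2-SVP. By that count, C1-C4 stands at 34% of its change in bond order at the transition state, and O2-C8 stands at 20% of its change in bond order. Over the pair, the two forming bonds have made 27% of their change in bond order on average. As to the position of the saddle point on the path, the blind forecast that the transition state would be early holds: the transition state is early. The motion along the reaction coordinate is described by two further findings: along the path the bonds change in one stage, and along the path C1-C4 changes before O2-C8.

The energies remain, and they too need a convention: what follows is electronic energy at ωB97M-V/def2-TZVP on geometries from B3LYP-D3(BJ)/def2-SVP in the gas phase wherever nothing else is named, with each barrier counted from the complex of the two partners. A decomposition at the saddle point shows where the cost arises: the electronic distortion energy of partner B at B3LYP-D3(BJ)/def2-SVP in the gas phase, 5.7 kcal/mol, is smaller than that of partner A, 22.1 kcal/mol. Set against this cost is an electronic interaction energy of -20.2 kcal/mol between the two distorted partners at the transition state at B3LYP-D3(BJ)/def2-SVP in the gas phase. Between the ends of the path the calculation gives a -30.6 kcal/mol reaction energy in electronic energy between the minima at the two ends of the path at ωB97M-V/def2-TZVP//B3LYP-D3(BJ)/def2-SVP in the gas phase. The climb itself can be counted from two starting points. One count yields a barrier in electronic energy above the separated molecules at B3LYP-D3(BJ)/def2-SVP in the gas phase that comes to 7.7 kcal/mol. The other count, on which the comparison rests, yields a barrier in electronic energy above the complex of the two partners at ωB97M-V/def2-TZVP//B3LYP-D3(BJ)/def2-SVP in the gas phase that comes to 21.2 kcal/mol. For this quantity, the blind forecast of 12.0 kcal/mol for the barrier in electronic energy above the complex of the two partners at ωB97M-V/def2-TZVP//B3LYP-D3(BJ)/def2-SVP in the gas phase lies 9.2 kcal/mol under the calculated value.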